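We start with the ring, `CC(=O)C1=CC(=O)C=CC1=O`, a six-membered ring with two ring carbonyl groups and an acetyl group on it. Opposite it we draw two peroxy acids, `O=C(OO)C(F)(F)F` and `CC(=O)OO`, and they differ only in the group on the carbonyl carbon. We put labels on the reacting atoms of the first pair: `CC(=O)C1=CC(=O)[CH:5]=[CH:1]C1=O.FC(F)(F)[C:4](=[O:7])[O:8][OH:9]>>CC(=O)C1=CC(=O)[C@@H:5]2[C@H:1](C1=O)[O:9]2.FC(F)(F)[C:4]([OH:7])=[O:8]`. In both reactions C1 and C5 are the ring carbons joined by the double bond that reacts, and O9 is the outer peroxide oxygen, carrying H9. As drawn, C5-O9 and C1-O9 form, so a three-membered ring closes. O9-O8 breaks, O9-H9 breaks and H9-O7 forms, so the peroxy acid leaves as a carboxylic acid. The group that we change, trifluoromethyl in one member and methyl in the other, sits on C4. C4 forms and breaks no bond as drawn, and it stands next to O7 and O8, which both react.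

The forecaster reasoned that the trifluoromethyl group would pull electron density away from O8 and O9. It reasoned that O9 would become more electrophilic and that O9-O8 would be easier to break. The forecaster thought that O7 would become a weaker base and accept H9 less willingly. The forecaster judged that the electrophilicity of the transferred oxygen would outweigh this. The forecaster expected the trifluoromethyl member to have the lower barrier, and it guessed a figure for the gap.

Energies are given in electronic energy at ωB97M-V/def2-TZVP//B3LYP-D3(BJ)/def2-SVP in the gas phase and a barrier is counted from the separated molecules, unless something else is named. On the direction of the effect: the blind forecast that the trifluoromethyl member would have the lower barrier holds: the barrier in electronic energy above the separated molecules at ωB97M-V/def2-TZVP//B3LYP-D3(BJ)/def2-SVP in the gas phase for the methyl member, 29.1 kcal/mol, is higher than that for the trifluoromethyl member, 25.0 kcal/mol. The blind forecast of 4.0 kcal/mol for the gap by which the trifluoromethyl member would lie below the other, both barriers taken in electronic energy above the separated molecules at ωB97M-V/def2-TZVP//B3LYP-D3(BJ)/def2-SVP in the gas phase, came out 0.1 kcal/mol too small, which counts as a hit. From the one member to the other, the barrier in electronic energy above the separated molecules at ωB97M-V/def2-TZVP//B3LYP-D3(BJ)/def2-SVP in the gas phase of the methyl member lies 4.1 kcal/mol above that of the trifluoromethyl member.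

Each member now gets the same questions, bond by bond. We begin with H9, passing from O9 to O7, with O7 bonded to the carbon that carries the changed group. H9-O7 at the transition state of the methyl member, 1.44 Å, is shorter than that bond at the transition state of the trifluoromethyl member, 1.59 Å, and O9-H9 at the transition state of the methyl member, 1.07 Å, is longer than that bond at the transition state of the trifluoromethyl member, 1.02 Å. The bond orders are of Wiberg's kind, in the IAO basis, at B3LYP-D3(BJ)/def2-SVP. For these two bonds, the share of its change in bond order that H9-O7 has made at the transition state of the methyl member, 26%, is larger than that at the transition state of the trifluoromethyl member, 16%, and the share of its change in bond order that O9-H9 has made at the transition state of the trifluoromethyl member, 15%, is smaller than that at the transition state of the methyl member, 25%. Within each member, at the transition state of the trifluoromethyl member, H9-O7 and O9-H9 are about equally far along, and H9-O7 and O9-H9 are about equally far along at the transition state of the methyl member.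

At the ring carbons, C1-O9 at the transition state of the trifluoromethyl member, 1.99 Å, is longer than that bond at the transition state of the methyl member, 1.93 Å. Set against the moving hydrogen, at the transition state of the trifluoromethyl member, C1-O9 is further along than H9-O7, and at the transition state of the methyl member, C1-O9 is further along than H9-O7. Then the peroxide bond: at the transition state of the trifluoromethyl member, O9-O8 is further along than H9-O7, and at the transition state of the methyl member, H9-O7 is less advanced than O9-O8. The two members are about the same in the C5-O9 distance, the O9-O8 distance, the share of its change in bond order that C5-O9 has made, the share of its change in bond order that C1-O9 has made and the share of its change in bond order that O9-O8 has made, all at the transition state. On the place of the saddle point along the path, the transition state is early in both members. At the end of the step, the reaction energy in electronic energy between the separate, relaxed molecules of the two sides at ωB97M-V/def2-TZVP//B3LYP-D3(BJ)/def2-SVP in the gas phase for the methyl member, -44.6 kcal/mol, is higher than that for the trifluoromethyl member, -48.0 kcal/mol.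

Does the H9-O7 distance at the transition state go along with the barrier here?

In this pair the lower barrier in electronic energy above the separated molecules at ωB97M-V/def2-TZVP//B3LYP-D3(BJ)/def2-SVP in the gas phase goes with the longer H9-O7 distance at the transition state.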